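Student: How does the amino group get from the carbonyl carbon onto the vinyl carbon while a three-membered ring closes, and in what manner do the bonds change along the way?

Start at the reactant end of the path, with every bond as drawn. The reactant is `C/[C:4](=[N:2]/[C:9](=O)[NH2:1])[CH:3]=[CH2:5]`. C4 carries a methyl group and a double bond to N2. N2 is bonded to the carbonyl carbon C9, and C9 holds the amino nitrogen N1. On its other side C4 is bonded to C3, which is double-bonded to the terminal methylene C5.

Now the product, `C[C:4]1([N:2]=[C:9]=O)[CH2:5][CH:3]1[NH2:1]`. C4, C5 and C3 make up a cyclopropane. N1 stands on C3, and N2 with C9 and the oxygen has become an isocyanate group on C4. Reading one structure against the other gives the list of changes. C4-C5 forms. N1-C3 forms. C9-N1 breaks. C3-C5 drops to a single bond, C4-N2 drops to a single bond, and C9-N2 rises to a double bond. At the transition state the reacting atoms form a ring of six atoms.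

That leaves questions which the drawings cannot answer. Does the path contain a resting place? Where on it does the transition state lie? Which of the two new bonds has come further there? How high is the barrier?

Two conventions are needed. For the energies, barriers are counted from the minimum at the reactant end of the path; unless something else is named they are given in electronic energy, in the gas phase, at B3LYP-D3(BJ)/def2-SVP. For the bonds, by bond order is meant the Wiberg bond order in the IAO basis.

On the shape of the path, the path runs in one stage.

Look now at a point on the way up, and there at the distance from N1 to C3, at the gap between C4 and C5, and at the bond that still holds N1 to C9: 24% into the stretch of the path in which the bonds change, the electronic energy at B3LYP-D3(BJ)/def2-SVP in the gas phase stands at 34.3 kcal/mol above the minimum at the reactant end of the path; C4-C5 is 2.39 Å long (bond order 0.03), N1-C3 is 2.24 Å long (0.11), C9-N1 is 1.46 Å long (0.95).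

Next, where is the summit? In the calculation the transition state comes at 52% of the stretch of the path in which the bonds change, and judged by how far the bond changes have come, the transition state is central. As for the two new bonds, at the transition state, N1-C3 is further along than C4-C5.

Beyond the summit the same three bonds are worth reading again, with an eye on the ring closure and on the departing isocyanate carbon: 76% into the stretch of the path in which the bonds change, the electronic energy at B3LYP-D3(BJ)/def2-SVP in the gas phase stands at 44.1 kcal/mol above the minimum at the reactant end of the path; C4-C5 is 1.97 Å long (bond order 0.71), N1-C3 is 1.45 Å long (0.98), C9-N1 is 1.88 Å long (0.40).

What remains is the height. The path itself has a barrier of 56.6 kcal/mol in electronic energy above the minimum at the reactant end of the path at B3LYP-D3(BJ)/def2-SVP in the gas phase. A second energy evaluation on the same geometries yields a barrier of 57.7 kcal/mol in electronic energy above the minimum at the reactant end of the path at ωB97M-V/def2-TZVP//B3LYP-D3(BJ)/def2-SVP in the gas phase.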